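`c1cc([C:10]([CH:4]=[C:5]=[O:2])=[O:6])co1.CS(=O)(=O)/[N:8]=[CH:3]/C>>CS(=O)(=O)[N:8]1[C:5](=[O:2])[CH:4]=[C:10](c2ccoc2)[O:6][C@H:3]1C`

`Br[C:10]([CH:4]=[C:5]=[O:2])=[O:6].CS(=O)(=O)/[N:8]=[CH:3]/C>>CS(=O)(=O)[N:8]1[C:5](=[O:2])[CH:4]=[C:10](Br)[O:6][C@H:3]1C`

The pair shown is made of two reactions of a single class: from left to right as drawn, a [4+2] cycloaddition of an alpha-oxoketene with an imine to a 2,3-dihydro-1,3-oxazin-4-one each time.

The 3-furyl member and the bromo member have the same imine on their left-hand side, with a methanesulfonyl group on N8 and a methyl group on C3. Its partner in each is an alpha-oxoketene, a chain in which C10 carries the carbonyl oxygen O6, C4 joins C10 to C5, and C5 is the ketene carbon bearing O2. The right-hand side of each reaction is one molecule built on a six-membered ring. That ring runs from N8 through C5, C4, C10 and O6 to C3 and back to N8, with O2 outside it on C5. Two bonds are new on the right-hand side: O6-C3 and C5-N8. Three double bonds of the left-hand side are gone: O6-C10, C4-C5 and C3-N8 each drops to a single bond, and C10-C4 rises to a double bond. The one group that is changed sits on C10, itself an atom whose bonds change. In the 3-furyl member it is the 3-furyl group; in the bromo member it is a bromine atom. On the left-hand side this group stands on the carbonyl carbon, bonded to the atom that carries O6. On the right-hand side it stands on a ring atom, between O6 and C4.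

Reactants and products keep the structures optimised at B3LYP-D3(BJ)/def2-SVP, at whichever level their energy is computed; two reaction energies within 1.0 kcal/mol of each other are too close to call; otherwise the more negative one is named as the lower; one definition serves both members: right-hand side less left-hand side, taken between the separate, relaxed molecules of the two sides; the four reaction energies are electronic energies, computed for the gas phase.

The reaction energies at M06-2X/def2-TZVP are -35.4 kcal/mol (the 3-furyl member) and -24.6 kcal/mol (the bromo member); the 3-furyl member's reaction energy is the lower of the two, by 10.8 kcal/mol.

Taken at ωB97M-V/def2-TZVP, the reaction energy is -33.9 kcal/mol in the 3-furyl member's case and -23.4 kcal/mol in the bromo member's: a difference of 10.5 kcal/mol, and the 3-furyl member lies lower.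

Run the bromo member's reaction forwards and the 3-furyl member's backwards, on paper: the energy of that exchange is the bromo member's reaction energy less the 3-furyl member's.

From M06-2X/def2-TZVP to ωB97M-V/def2-TZVP, +1.5 kcal/mol is the shift of the 3-furyl member's reaction energy and +1.2 kcal/mol that of the bromo member's; the difference between the two changes by 0.3 kcal/mol, from +10.8 kcal/mol to +10.5 kcal/mol.

For 40 pairs from 35 reactions of the class, the median sizes are 0.9 kcal/mol for the shift of a reaction energy and 0.4 kcal/mol for the change of a difference; in eight pairs out of ten the change stays at 0.6 kcal/mol or less; of 30 pairs with a lower member at M06-2X/def2-TZVP, that member is still the lower at ωB97M-V/def2-TZVP in 28, the other one in none, and the call is too close in 2; that count includes this pair.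

In the case of one more pair from this class, estimate the difference at ωB97M-V/def2-TZVP by the one at M06-2X/def2-TZVP; eight times out of ten the two lie within 0.6 kcal/mol; the ranking is kept in 28 of 30 ranked pairs; the 0.4 kcal/mol of a difference compares with 0.9 kcal/mol for a reaction energy on its own: at least double; the 0.6 kcal/mol reflects how the differences scatter, not how accurate either level is.

Carried over unchanged, this pair's difference would be off by 0.3 kcal/mol, within the 0.6 kcal/mol allowed; the ranking is the same both times: the 3-furyl member lies lower at M06-2X/def2-TZVP and at ωB97M-V/def2-TZVP.

How often such an estimate holds was counted on some computed cases of the class; for further cases it may hold less often.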